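Take the step as drawn: `CN(C)/[CH:9]=[CH:1]/[CH:8]=[CH2:5].C[C:3]#[C:4]C#N>>CN(C)[C@@H:9]1[CH:1]=[CH:8][CH2:5][C:3](C)=[C:4]1C#N`. C9, at one end of the diene, carries the dimethylamino group, and C5, at the other end, is a methylene end. On the alkyne, C3 carries a methyl group and C4 carries a cyano group. Which bonds have to change? C5-C3 and C9-C4 form, and these two new bonds close a six-membered ring in the drawn product. C8-C1 rises to a double bond, C5-C8 and C1-C9 drop to single bonds, and C3-C4, drawn triple on the left, is drawn double on the right.

The step drawn here, read from left to right, is a Diels-Alder reaction with an alkyne as the dienophile.

At the saddle point the reacting atoms form a ring of six atoms: C5, C8, C1, C9, C4 and C3. That saddle point and the minima on both sides were optimised at B3LYP-D3(BJ)/def2-SVP, and each other level named here is a single point on those geometries.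

What has to be known next? How high is the saddle point, and what separates the two sides of the step? Does each level give one and the same answer for this saddle point? What follows is electronic energy at B3LYP-D3(BJ)/def2-SVP in the gas phase, with each barrier counted from the separated molecules, wherever nothing else is named. The calculation arrives at a barrier of 7.2 kcal/mol in electronic energy above the separated molecules at B3LYP-D3(BJ)/def2-SVP in the gas phase. For the step as a whole it has a reaction energy that comes to -53.4 kcal/mol in electronic energy between the separate, relaxed molecules of the two sides at B3LYP-D3(BJ)/def2-SVP in the gas phase.

A sceptic now asks what these values look like once the geometries are kept and the level is changed. What does M06-2X/def2-TZVP make of them? On those geometries the answer is a barrier of 14.1 kcal/mol in electronic energy above the separated molecules at M06-2X/def2-TZVP//B3LYP-D3(BJ)/def2-SVP in the gas phase. For the two sides of the step there stands a reaction energy that comes to -52.2 kcal/mol in electronic energy between the separate, relaxed molecules of the two sides at M06-2X/def2-TZVP//B3LYP-D3(BJ)/def2-SVP in the gas phase. How large is the shift in the barrier? Set against B3LYP-D3(BJ)/def2-SVP, M06-2X/def2-TZVP//B3LYP-D3(BJ)/def2-SVP raises the barrier, counted from the separated molecules, by 6.9 kcal/mol; both barriers are in electronic energy in the gas phase.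

One level remains to be asked: what of ωB97X-D/def2-SVP? On the same geometries the answer is a barrier of 11.9 kcal/mol in electronic energy above the separated molecules at ωB97X-D/def2-SVP//B3LYP-D3(BJ)/def2-SVP in the gas phase. The two sides of the step then show a reaction energy that comes to -61.1 kcal/mol in electronic energy between the separate, relaxed molecules of the two sides at ωB97X-D/def2-SVP//B3LYP-D3(BJ)/def2-SVP in the gas phase. And the shift in the barrier, once again? Set against B3LYP-D3(BJ)/def2-SVP, ωB97X-D/def2-SVP//B3LYP-D3(BJ)/def2-SVP raises the barrier, counted from the separated molecules, by 4.7 kcal/mol; both barriers are in electronic energy in the gas phase.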